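Bonds to account for in `O=[C:3]1[CH2:6]/[C:2](=C/c2ccncc2)[O:7]1>>O=[C:3]=[CH2:6].C(c1ccncc1)=[C:2]=[O:7]`: C6-C2, C3-O7, C6-C3 and O7-C2, all four inside one ring of the reactant. No bond joins two atoms that start apart. C6-C2 breaks. C3-O7 breaks. C6-C3 rises to a double bond, and O7-C2 rises to a double bond. As drawn, from left to right, this step is a [2+2] cycloreversion of a 4-alkylidene beta-lactone to two ketenes.

Keeping the labels straight in the reactant `O=[C:3]1[CH2:6]/[C:2](=C/c2ccncc2)[O:7]1`: C3 is the carbonyl carbon, its unlabelled oxygen doubly bonded outside the ring. C6 is a methylene carbon, bonded to C3 and to C2. C2 is bonded to C6 and to the ring oxygen O7, and O7 is bonded to C3. C3, C6, C2 and O7 make up a four-membered ring, and O7 is the ester oxygen of the lactone.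

What each reacting atom bears, as drawn. C3 has the carbonyl oxygen and nothing else beyond its ring bonds. C6 has two hydrogens. O7 has no substituent. C2 is the one ring atom with a carbon substituent: an exocyclic carbon-carbon double bond. The outer carbon of that double bond has one hydrogen and a pyridine ring, attached through the ring carbon para to the nitrogen. The pyridine ring is therefore one atom away from C2, and the nitrogen sits at the far side of that six-membered ring.

Now the fragments. Cutting the ring at C6-C2 and C3-O7 gives one fragment with C3 and C6, and another with C2 and O7. The first is the parent ketene `[CH2:6]=[C:3]=O`: C6 keeps its two hydrogens, C3 keeps its carbonyl oxygen, and C3 is the central carbon of the chain. The second is the pyridyl ketene `[O:7]=[C:2]=Cc1ccncc1`: the former ring oxygen O7 is now its carbonyl oxygen, C2 is its central carbon, and C2 keeps the double bond to the outer carbon, which still has its hydrogen and the pyridine ring. So each ketene takes one of the two oxygens of the reactant. Reactant and both products are neutral, with no formal charges as drawn.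

How far a bond has come means the share that it has made of its change in Wiberg bond order between the path's two ends; energies are electronic, at B3LYP-D3(BJ)/def2-SVP, in the gas phase, counted from the minimum at the reactant end of the path. The barrier comes to 43.5 kcal/mol, the reaction energy to +25.3 kcal/mol. The saddle point in numbers: C6-C2 1.62 Å (bond order 0.77) and C3-O7 2.38 Å (bond order 0.15). There the two breaking bonds have come 54% of their way on the mean; in its class, 53 steps computed alike, the median is 57% and eight of ten lie between 54% and 62%: this step lies at the lower edge of that span, within a point of its end. Cut in two at their median reaction energy, +24.5 kcal/mol, these steps part so: the less uphill half has its saddle points at a median of 60%, the other half at 56%: in this class the bonds have come further at the saddle points of the less uphill steps; this step is of the more uphill half. Beside two other classes computed alike, from the most downhill on, each with its median reaction energy and the median of how far the bonds have come at its saddle points: a 1,3-dipolar cycloaddition of a nitrile imine to an alkyne, 156 steps: -108.0 kcal/mol, 15%; a 1,3-dipolar cycloaddition of an azimine to an alkene, 202 steps: -29.3 kcal/mol, 39%; this step's class, 53 steps: +24.5 kcal/mol, 57%. Over the steps of this step's class the bond in C6-C2's place is the further along at the saddle point in 0 of every 100, the one in C3-O7's place in 98; in 2 the two are level or no call can be made; in this step C3-O7 is the further along. In this step's class the bonds have come within 5 points of the class's median in eight of ten or more of the steps: so much to allow for on a next step of the class.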